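In `CC[C:7](=[C:3]=[O:10])[C:2](C)=[O:5].C[C:8]#[CH:1]>>CC[c:7]1[c:3](=[O:10])[c:8](C)[cH:1][o:5][c:2]1C`, the bonds to be made are O5-C1 and C3-C8, and no bond is to be broken.

The step drawn here, read from left to right, is a [4+2] cycloaddition of an alpha-oxoketene with an alkyne to a 4H-pyran-4-one.

What are the two molecules? The first is `CC[C:7](=[C:3]=[O:10])[C:2](C)=[O:5]`. Its C7 carries an ethyl group, a double bond to C3 and a single bond to C2. C3 is the central carbon of the ketene unit and holds O10 by a double bond, while C2 bears a methyl group and holds O5 by a double bond. The second is the terminal alkyne `[CH:1]#[C:8]C`, whose triple bond joins C1, which bears a hydrogen, to C8, which bears a methyl group.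

Which ends meet? O5 bonds to the hydrogen-bearing C1, and C3 bonds to the methyl-bearing C8. The six atoms C7, C3, C8, C1, O5 and C2 make up the ring of `CCc1c(C)occ(C)c1=O`.

What becomes of the bonds already there? C2-C7 rises to a double bond, and O5-C2 and C7-C3 each drop to a single bond. C1-C8 is triple in the alkyne and double in the product.

Barriers are told in electronic energy, at B3LYP-D3(BJ)/def2-SVP; a barrier is counted from the separated molecules; nothing was optimised in a solvent model: the gas-phase geometries are kept, and the energy in such a model is computed on them as they are. This step's barrier stands at 19.9 kcal/mol in the gas phase and at 21.4 kcal/mol in a conductor-like polarizable continuum model of toluene, and the shift is +1.5 kcal/mol. Among the steps counted for the class, 277 in all, the median shift of the barrier is +1.4 kcal/mol; eight of ten lie between +0.8 kcal/mol and +1.8 kcal/mol; this step is one of the counted; it lies within that span. With a further step of the class in view, add 1.4 kcal/mol to its barrier in the gas phase to estimate the one in the conductor-like model of toluene, in most cases within 0.6 kcal/mol, the span's greatest distance from the median; the margin is on the shift alone, not on how true the continuum model is. Taking this step as the case, 19.9 kcal/mol plus 1.4 kcal/mol is 21.3 kcal/mol; the calculation in the conductor-like model of toluene gives 21.4 kcal/mol, so that 0.1 kcal/mol lies between the two, inside the margin; without the 1.4 kcal/mol of the rule the gap is 1.5 kcal/mol.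

How often such an estimate holds was counted on some computed cases of the class; for further cases it may hold less often.

This step's gas-phase barrier is better taken from ωB97M-V/def2-TZVP, which on the same geometries gives 27.0 kcal/mol.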